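Let us look first at what sits on the reacting atoms. In the alkene `C/[CH:7]=[CH:6]\C#N`, C7 and C6 share the double bond; C7 carries a methyl group and C6 carries the cyano group. In `[O:5]=[C:4]([O:1][OH:8])C(F)(F)F`, C4 carries a trifluoromethyl group, a double bond to O5 and a single bond to O1; O1 is joined to O8, and O8 holds H8. We write the whole step on the board: `C/[CH:7]=[CH:6]\C#N.FC(F)(F)[C:4](=[O:5])[O:1][OH:8]>>C[C@@H:7]1[C@H:6](C#N)[O:8]1.FC(F)(F)[C:4]([OH:5])=[O:1]`.

C7-O8 and C6-O8 form, so O8 ends up bridging C7 and C6 in a three-membered ring. O8-O1 breaks, O8-H8 breaks and H8-O5 forms. C7-C6 drops to a single bond, C4-O5 drops to a single bond and O1-C4 rises to a double bond. As drawn, from left to right, this step is an epoxidation of an alkene by a peracid (the Prilezhaev reaction).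

The saddle point and the minima on both sides are optimised at B3LYP-D3(BJ)/def2-SVP, and every other level enters as a single point on those geometries. How high is the saddle point at each level? What energy separates the two sides? And how far does each barrier stand from the one at the geometry's own level?

What follows is electronic energy at B3LYP-D3(BJ)/def2-SVP in the gas phase, with each barrier counted from the separated molecules, wherever nothing else is named. We begin the column with an 11.9 kcal/mol barrier in electronic energy above the separated molecules at B3LYP-D3(BJ)/def2-SVP in the gas phase. Beneath it we write a 14.6 kcal/mol barrier in electronic energy above the separated molecules at B3LYP/6-31G(d)//B3LYP-D3(BJ)/def2-SVP in the gas phase. The third line is a 16.1 kcal/mol barrier in electronic energy above the separated molecules at B3LYP/def2-SVP//B3LYP-D3(BJ)/def2-SVP in the gas phase. The fourth line holds a 22.4 kcal/mol barrier in electronic energy above the separated molecules at ωB97X-D/def2-SVP//B3LYP-D3(BJ)/def2-SVP in the gas phase. The column closes with a 28.0 kcal/mol barrier in electronic energy above the separated molecules at M06-2X/def2-TZVP//B3LYP-D3(BJ)/def2-SVP in the gas phase.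

Now the two ends of the step, in the same order. The calculation finds a -46.1 kcal/mol reaction energy in electronic energy between the separate, relaxed molecules of the two sides at B3LYP-D3(BJ)/def2-SVP in the gas phase. Next to that goes a -44.1 kcal/mol reaction energy in electronic energy between the separate, relaxed molecules of the two sides at B3LYP/6-31G(d)//B3LYP-D3(BJ)/def2-SVP in the gas phase. Then comes a -46.2 kcal/mol reaction energy in electronic energy between the separate, relaxed molecules of the two sides at B3LYP/def2-SVP//B3LYP-D3(BJ)/def2-SVP in the gas phase. After it we have a -52.1 kcal/mol reaction energy in electronic energy between the separate, relaxed molecules of the two sides at ωB97X-D/def2-SVP//B3LYP-D3(BJ)/def2-SVP in the gas phase. The final entry is a -51.9 kcal/mol reaction energy in electronic energy between the separate, relaxed molecules of the two sides at M06-2X/def2-TZVP//B3LYP-D3(BJ)/def2-SVP in the gas phase.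

Back to the barriers, and to the distance of each from the geometry's own level. We take the lines in the order of the column. In electronic energy in the gas phase, the change from B3LYP-D3(BJ)/def2-SVP to B3LYP/6-31G(d)//B3LYP-D3(BJ)/def2-SVP raises the barrier, counted from the separated molecules, by 2.7 kcal/mol. The dispersion term has a line of its own: at B3LYP-D3(BJ)/def2-SVP, in electronic energy, the D3(BJ) dispersion term lowers the barrier, counted from the separated molecules, by 4.2 kcal/mol. For the fourth line, in electronic energy in the gas phase, the change from B3LYP-D3(BJ)/def2-SVP to ωB97X-D/def2-SVP//B3LYP-D3(BJ)/def2-SVP raises the barrier, counted from the separated molecules, by 10.5 kcal/mol. And for the line that closes the column, in electronic energy in the gas phase, the change from B3LYP-D3(BJ)/def2-SVP to M06-2X/def2-TZVP//B3LYP-D3(BJ)/def2-SVP raises the barrier, counted from the separated molecules, by 16.1 kcal/mol. Outside that comparison, ωB97M-V/def2-TZVP, which benchmarks usually find more accurate, gives this step a barrier of 24.3 kcal/mol on the same geometries. For steps of this kind ωB97M-V/def2-TZVP puts the reaction energy about 3 kcal/mol higher than M06-2X/def2-TZVP does, which would make it about -49 kcal/mol for this step, though there ωB97M-V is not clearly the better level.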